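Let us put the step on the board: `CC[CH:8]=[N+:3]=[N-:5].C1COC([C:2]#[CH:4])O1>>CC[C@H:8]1[N:3]=[N:5][CH:4]=[C:2]1C1OCCO1`. We start with what sits on the reacting atoms. C8 carries a hydrogen and an ethyl group, and it is joined to N3, which is joined to the terminal N5. C2 carries a five-membered ring with two oxygens in it, and C4 carries only a hydrogen. Partner A is `CC[CH:8]=[N+:3]=[N-:5]`, which bears N3, N5 and C8, and partner B is `[CH:4]#[C:2]C1OCCO1`, which bears C2 and C4. The step drawn here, read from left to right, is a 1,3-dipolar cycloaddition of a diazo compound to an alkyne.

On the board we need two new bonds: C8-C2 forms and N5-C4 forms, and these close a five-membered ring of C8, N3, N5, C4 and C2. C8-N3 drops to a single bond. C2-C4, drawn as a triple bond in partner B, is drawn as a double bond in the product.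

Let us follow the forecaster through the structures for a moment. The forecaster reasoned that the highest occupied orbital would be concentrated at the carbon end of partner A. It expected stronger overlap at that end to carry C8-C2 further along than N5-C4. The forecaster pictured an asynchronous saddle point with N5-C4 noticeably longer than C8-C2. The forecaster judged that the ring on C2 would activate the alkyne only marginally. It expected a moderately easy climb from the complex of the two partners.

Now we go to the saddle point itself, and we ask how long the two forming bonds are. The optimised structure has 2.27 Å for C8-C2 and 2.33 Å for N5-C4 at the transition state. The forecast of 2.30 Å for C8-C2 is 0.03 Å longer than the calculated value and counts as a hit. At the nitrogen end, the forecast of 2.50 Å for N5-C4 is 0.17 Å longer than the calculated value. We set these beside the product, which has C8-C2 at 1.50 Å at the product end of the path and N5-C4 at 1.43 Å.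

For the next question we need a convention: the bond orders are of Wiberg's kind, in the IAO basis and the charges are IAO charges, at B3LYP-D3(BJ)/def2-SVP. How far have the two new bonds come? The bond order of C8-C2 at the transition state, 0.29, and that of N5-C4, 0.25, are about the same. The two forming bonds have made 25% of their change in bond order on average at the transition state. The bonds drawn in the partners carry a C8-N3 bond order of 1.31, a C2-C4 bond order of 2.57 and an N3-N5 bond order of 2.29. The transition state is early, and along the path the bonds change in one stage. The blind forecast that C8-C2 would be further along than N5-C4 at the transition state has the numbers leaning its way: they put C8-C2 slightly ahead, though not by enough on every measure for a firm call.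

What motion carries us across this point? We find a single imaginary frequency of 412i cm-1, and C8-C2 makes up 57% of the stretching of the two forming bonds in the imaginary mode. Which way does charge move on the way up? Partner A has given up 0.12 e of charge at the transition state, and partner B has taken up 0.12 e of charge at the transition state.

How high is the climb to this point? What follows is electronic energy at ωB97M-V/def2-TZVP on geometries from B3LYP-D3(BJ)/def2-SVP in the gas phase, with each barrier counted from the complex of the two partners, wherever nothing else is named. The calculation gives a barrier that comes to 15.6 kcal/mol above the complex of the two partners, in electronic energy at ωB97M-V/def2-TZVP//B3LYP-D3(BJ)/def2-SVP in the gas phase. The blind forecast of 13.0 kcal/mol for the barrier in electronic energy above the complex of the two partners at ωB97M-V/def2-TZVP//B3LYP-D3(BJ)/def2-SVP in the gas phase lies 2.6 kcal/mol under the calculated value. We also try a solvent on the board: going from the gas phase to the SMD (solvation model based on density) continuum model of acetonitrile at B3LYP-D3(BJ)/def2-SVP, in electronic energy, moves the barrier, counted from the complex of the two partners, by 0.4 kcal/mol: the two values count as about the same.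

Where does the step end? The path finishes with a -57.9 kcal/mol reaction energy between the minima at the two ends of the path, in electronic energy at ωB97M-V/def2-TZVP//B3LYP-D3(BJ)/def2-SVP in the gas phase.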